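The bonds to make and break sit between the labelled atoms of this drawing: `[CH:6]#[N+:2][S-:3].c1coc([C:4]2=[CH:1]CCC2)c1>>c1coc([C@@:4]23CCC[C@@H:1]2[S:3][N:2]=[CH:6]3)c1`. As drawn, from left to right, this step is a 1,3-dipolar cycloaddition of a nitrile sulfide to an alkene. Two bonds have to be made: C6-C4 and S3-C1. Nothing breaks outright. C4-C1, the double bond of the alkene, drops to a single bond. C6-N2 is drawn triple on the left and double on the right. One starting material, `[CH:6]#[N+:2][S-:3]`, is a short chain of carbon, nitrogen and sulfur: C6 carries one hydrogen, N2 a formal plus charge and S3 a formal minus charge. The other, `[CH:1]1=[C:4](c2ccco2)CCC1`, is a cyclopentene with a furan ring on one alkene carbon, joined through the furan carbon next to oxygen. That alkene carbon is C4; its neighbour C1 carries one hydrogen. The product, `[CH:6]1=[N:2][S:3][C@H:1]2CCC[C@@:4]12c1ccco1`, has no formal charges and holds two rings sharing one edge: the carbocycle of the alkene and a new five-membered ring of three carbons, one nitrogen and one sulfur. C4 now bears the furan ring, C6, C1 and a ring methylene. C1 bears S3, C4, a ring methylene and its hydrogen. The drawing gives both C4 and C1 a defined configuration. One set of geometries, optimised at B3LYP-D3(BJ)/def2-SVP, serves both levels; all energies are electronic energies in the gas phase; a reaction energy is the difference between the separate, relaxed molecules of the two sides. At B3LYP-D3(BJ)/def2-SVP this step's reaction energy is -42.2 kcal/mol; at ωB97M-V/def2-TZVP it is -50.9 kcal/mol, a shift of -8.7 kcal/mol. Over 792 counted steps of this class, shifts run from -9.4 kcal/mol to -6.3 kcal/mol in eight cases of ten, with a median of -7.6 kcal/mol; this step is among those counted and lies inside that span. On a further step of the class, its reaction energy at B3LYP-D3(BJ)/def2-SVP less 7.6 kcal/mol stands for the one at ωB97M-V/def2-TZVP, with a margin of 1.8 kcal/mol (how far that span reaches from its median); what the margin covers is the shift's spread among the counted steps, not the error of either level. On this step: -42.2 kcal/mol less 7.6 kcal/mol gives -49.8 kcal/mol; the calculation at ωB97M-V/def2-TZVP has -50.9 kcal/mol, a gap of 1.1 kcal/mol, inside the margin.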